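What sits where? In `F[B:9](F)[CH2:4]/[CH:3]=[CH:8]/C1CCCC1>>F[B:9](F)[C@H:8](C1CCCC1)[CH:3]=[CH2:4]` B9 bears two fluorine atoms and sits on the methylene carbon C4, and C8, at the other end of the C3-C8 double bond, carries a cyclopentyl ring. What must change? B9-C8 forms and B9-C4 breaks, while C4-C3 rises to a double bond and C3-C8 drops to a single bond. The step drawn here, read from left to right, is a 1,3-borotropic shift of an allylboron compound.

What should the structures lead one to expect? The forecaster reasoned that the two fluorine atoms would give lone-pair density to the empty p orbital of boron. That donation should blunt the Lewis acidity of boron and make a bridged transition state less favourable, so the barrier should be pushed up. The forecaster expected the swap of an internal double bond for a terminal vinyl group to cost some alkene stability. It reasoned, probably mistakenly since boron normally prefers the less substituted carbon, that boron on a carbon next to the cyclopentyl ring would give part of that loss back, and it judged the step to be mildly uphill.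

How high is the climb? That question needs a convention first. Here the level is ωB97M-V/def2-TZVP//B3LYP-D3(BJ)/def2-SVP in the gas phase, energies are told in electronic energy and a barrier is measured from the reactant at its lowest located minimum, save where something else is named. The calculation gives a barrier of 31.6 kcal/mol above the reactant at its lowest located minimum, in electronic energy at ωB97M-V/def2-TZVP//B3LYP-D3(BJ)/def2-SVP in the gas phase. The blind forecast of 22.0 kcal/mol for the barrier in electronic energy above the reactant at its lowest located minimum at ωB97M-V/def2-TZVP//B3LYP-D3(BJ)/def2-SVP in the gas phase was 9.6 kcal/mol too low.

Is that the only number to ask for? Adding zero-point energy leads to a barrier of 31.1 kcal/mol above the reactant at its lowest located minimum, in electronic energy with zero-point energy at ωB97M-V/def2-TZVP//B3LYP-D3(BJ)/def2-SVP in the gas phase. Enthalpy brings a barrier of 30.5 kcal/mol above the reactant at its lowest located minimum, in enthalpy at ωB97M-V/def2-TZVP//B3LYP-D3(BJ)/def2-SVP in the gas phase. Free energy comes next, with a barrier of 33.0 kcal/mol above the reactant at its lowest located minimum, in free energy (harmonic, 1 atm) at ωB97M-V/def2-TZVP//B3LYP-D3(BJ)/def2-SVP in the gas phase. Treating the low modes differently yields a barrier of 32.2 kcal/mol above the reactant at its lowest located minimum, in free energy (low modes after Grimme, 1 atm) at ωB97M-V/def2-TZVP//B3LYP-D3(BJ)/def2-SVP in the gas phase. The standard state of a free energy for a dissolved species is the reference concentration at which that species is counted. On that footing the harmonic treatment stands at a barrier of 33.0 kcal/mol above the reactant at its lowest located minimum, in free energy (harmonic, 1 M) at ωB97M-V/def2-TZVP//B3LYP-D3(BJ)/def2-SVP in the gas phase. The low-mode treatment then stands at a barrier of 32.2 kcal/mol above the reactant at its lowest located minimum, in free energy (low modes after Grimme, 1 M) at ωB97M-V/def2-TZVP//B3LYP-D3(BJ)/def2-SVP in the gas phase.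

What do other levels say about the same geometries? Side by side, the barrier in electronic energy above the reactant at its lowest located minimum in the gas phase, always with the saddle point and the minima on both sides as optimised at B3LYP-D3(BJ)/def2-SVP, comes to 31.5 kcal/mol at B3LYP-D3(BJ)/def2-SVP, 32.9 kcal/mol at B3LYP-D3(BJ)/6-31G(d), 30.1 kcal/mol at M06-2X/def2-TZVP, 32.2 kcal/mol at ωB97X-D/def2-TZVP and 31.6 kcal/mol at ωB97M-V/def2-TZVP. Set beside the geometry's own level, going from B3LYP-D3(BJ)/def2-SVP to B3LYP-D3(BJ)/6-31G(d)//B3LYP-D3(BJ)/def2-SVP, in electronic energy in the gas phase, raises the barrier, counted from the reactant at its lowest located minimum, by 1.4 kcal/mol. The next comparison is this: going from B3LYP-D3(BJ)/def2-SVP to M06-2X/def2-TZVP//B3LYP-D3(BJ)/def2-SVP, in electronic energy in the gas phase, lowers the barrier, counted from the reactant at its lowest located minimum, by 1.4 kcal/mol. For the remaining level, going from B3LYP-D3(BJ)/def2-SVP to ωB97X-D/def2-TZVP//B3LYP-D3(BJ)/def2-SVP, in electronic energy in the gas phase, moves the barrier, counted from the reactant at its lowest located minimum, by 0.7 kcal/mol: the two values count as about the same.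

And the medium? For the polar solvent, going from the gas phase to a conductor-like polarizable continuum model of acetonitrile at B3LYP-D3(BJ)/def2-SVP, in electronic energy, lowers the barrier, counted from the reactant at its lowest located minimum, by 2.3 kcal/mol. A second model of that solvent has it that going from the gas phase to the SMD (solvation model based on density) continuum model of acetonitrile at B3LYP-D3(BJ)/def2-SVP, in electronic energy, lowers the barrier, counted from the reactant at its lowest located minimum, by 2.1 kcal/mol. For the other solvent, going from the gas phase to a conductor-like polarizable continuum model of toluene at B3LYP-D3(BJ)/def2-SVP, in electronic energy, lowers the barrier, counted from the reactant at its lowest located minimum, by 1.3 kcal/mol. With its second model, going from the gas phase to the SMD (solvation model based on density) continuum model of toluene at B3LYP-D3(BJ)/def2-SVP, in electronic energy, moves the barrier, counted from the reactant at its lowest located minimum, by 0.9 kcal/mol: the two values count as about the same.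

Where does the step lead? The path shows a 2.4 kcal/mol reaction energy between the minima at the two ends of the path, in electronic energy at ωB97M-V/def2-TZVP//B3LYP-D3(BJ)/def2-SVP in the gas phase. Next comes a 2.3 kcal/mol reaction energy between the minima at the two ends of the path, in electronic energy at B3LYP-D3(BJ)/def2-SVP in the gas phase. The calculation reports a 2.9 kcal/mol reaction energy between the reactant and the product, each at its lowest located minimum, in electronic energy at ωB97M-V/def2-TZVP//B3LYP-D3(BJ)/def2-SVP in the gas phase. The blind forecast of 2.0 kcal/mol for the reaction energy in electronic energy between the reactant and the product, each at its lowest located minimum at ωB97M-V/def2-TZVP//B3LYP-D3(BJ)/def2-SVP in the gas phase was 0.9 kcal/mol too low, which counts as a hit.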